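`C[C:7]([CH:5]=[CH2:2])=[CH2:3].CNC(=O)[CH:6]=[CH2:4]>>CNC(=O)[C@H:6]1[CH2:2][CH:5]=[C:7](C)[CH2:3][CH2:4]1`

`F[C:7]([CH:5]=[CH2:2])=[CH2:3].CNC(=O)[CH:6]=[CH2:4]>>CNC(=O)[C@@H:6]1[CH2:2][CH:5]=[C:7](F)[CH2:3][CH2:4]1`

The two reactions drawn here belong to one class: read from left to right, each is a Diels-Alder reaction.

The amide partner stays the same in both reactions: a carbon-carbon double bond, C6-C4, with the methylcarbamoyl group on C6 and a methylene end at C4. The four-carbon chain of the diene is also the same, with C2-C5 and C7-C3 as its two double bonds, linked through the single bond C5-C7. In both the methyl member and the fluoro member, two new bonds form, C2-C6 and C3-C4, each joining an end of the diene to a carbon of the amide partner. C2-C5, C7-C3 and C6-C4 each drop to a single bond, and C5-C7 rises to a double bond. The one group that is changed stands on C7: a methyl group in the methyl member, a fluorine atom in the fluoro member. C7 is an inner carbon of the diene and takes part in neither new bond, but it is bonded directly to C3, which does. Each product is a six-membered carbon ring with its one ring double bond between C5 and C7, the changed group on C7 and the methylcarbamoyl group on C6.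

A barrier means, for both members, the height above the separated molecules; a gap is called only where it is larger than 1.0 kcal/mol; the energies in both media rest on the geometries optimised in the gas phase; the barriers are given in electronic energy, all of them at B3LYP-D3(BJ)/def2-SVP. Each member's transition state is the endo one; the exo paths are not compared here. For the methyl member the barrier in the gas phase is 10.4 kcal/mol, for the fluoro member it is 12.2 kcal/mol: the methyl member has the lower barrier, by 1.8 kcal/mol. In a conductor-like polarizable continuum model of acetonitrile, the methyl member has a barrier of 12.3 kcal/mol and the fluoro member one of 12.6 kcal/mol: 0.3 kcal/mol apart, and so too close to call. Going from the gas phase to the conductor-like model of acetonitrile, the barrier of the methyl member moves by +1.9 kcal/mol, that of the fluoro member by +0.4 kcal/mol: the gap (the fluoro member's barrier less the methyl member's) goes from +1.8 kcal/mol to +0.3 kcal/mol and so moves by 1.5 kcal/mol. For the 3,459 pairs counted in this class, which 3,704 reactions make up, 0.8 kcal/mol is the median size of a barrier's move and 0.4 kcal/mol that of a gap's; eight of ten gaps move by 1.0 kcal/mol or less; among the 2,014 pairs with a called gap in the gas phase the order is the same in the conductor-like model of acetonitrile for 1,714, the other way round for 3 and too close to call for 297; this pair is among those counted. With a further pair of the class in view, the gap in the gas phase stands for the gap in the conductor-like model of acetonitrile, give or take 1.0 kcal/mol in eight cases of ten; a single barrier is another matter: its median move, 0.8 kcal/mol, is at least twice the gap's, 0.4 kcal/mol; these numbers leave aside how near the continuum model comes to the truth. The gap of this pair moves by 1.5 kcal/mol, which lies beyond the 1.0 kcal/mol that covers eight cases of ten; the methyl member has the lower barrier in the gas phase; in the conductor-like model of acetonitrile the two are too close to call.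

How often such an estimate holds was counted on some computed cases of the class; for further cases it may hold less often.

B3LYP-D3(BJ)/def2-SVP puts the gas-phase barriers too low: on the same geometries ωB97M-V/def2-TZVP gives 17.8 kcal/mol for the methyl member and 19.1 kcal/mol for the fluoro member.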